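Notes to self on the three-way fork of `[CH2:7]=[C:6]([CH3:2])[C:8](C)=[C:9](N)[NH2:5]`. Reading the drawing: C9 carries two amino groups and is double-bonded to C8. C8 bears a methyl group and is single-bonded to C6. C6 bears the methyl carbon C2 and the methylene carbon C7. So this is a diene with both nitrogens on one terminal carbon.

Channel 2, written out as `C=[C:6](C)[C:8](C)=[C:9](N)[NH2:5]>>C[C:8]#[C:9]N.C=[C:6](C)[NH2:5]`: C6-N5 forms, C8-C6 breaks, C9-N5 breaks. The product side is two molecules, `CC#CN` and `C=C(C)N`.

Channel 3, `C[C:6](=[CH2:7])[C:8](C)=[C:9](N)N>>C[C:6]1=[C:8](C)[C:9](N)(N)[CH2:7]1`: C9-C7 forms and gives the cyclobutene `C[C:6]1=[C:8](C)[C:9](N)(N)[CH2:7]1`. C9-C8 drops to a single bond, C8-C6 rises to a double bond, C6-C7 drops to a single bond. No bond breaks.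

Channel 1, `C=[C:6]([C:8](C)=[C:9](N)N)[CH3:2]>>C=[C:6]=[C:8](C)[C:9](N)(N)[CH3:2]`: C2-C9 forms, C2-C6 breaks, and the product is the allene `C=C=C(C)C(C)(N)N`.

In each channel the reacting atoms form a ring of four atoms at the transition state.

What would one expect from the structures alone? The forecaster reasoned that the ring closure makes a single bond and fully breaks none, with the two double bonds merely giving way to one. It thought that a twisted geometry and the loss of conjugation would count against the closure, but it expected that this channel would have the smallest barrier of the three. For the methyl shift, the forecaster argued that a saturated carbon has no lone pair or pi system to bridge the two termini. The forecaster pictured a partly detached alkyl fragment over a three-carbon array, and it expected that this barrier would lie well above that of the closure. For the fragmentation, the forecaster reasoned that two strong sigma bonds must be largely broken in one transition state while a triple bond forms. It judged that this channel should carry the highest barrier.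

Convention for the energies: unless something else is named, an energy here is an electronic energy at B3LYP-D3/TZVP in the gas phase, and a barrier is counted from the reactant as the data set optimised it on its own. The energies are the RGD1 data set's own, at B3LYP-D3/TZVP; the set assigned each saddle point to its reaction with a trained classifier and reports no path followed from any of them at a DFT level; bond orders and charges are ours, at B3LYP-D3(BJ)/def2-SVP on the data set's geometries. On the ranking of the barriers: the blind forecast that the barriers would rise in the order channel 3, channel 1 and channel 2 holds: in rising order of the barrier in electronic energy at B3LYP-D3/TZVP in the gas phase (above the reactant as the data set optimised it on its own): channel 3, 40.9 kcal/mol; channel 1, 89.4 kcal/mol; channel 2, 93.3 kcal/mol.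

The verdict in the computed numbers is that channel 3 has the smallest barrier of the channels told here. For the gap to the methyl shift, the barrier in electronic energy at B3LYP-D3/TZVP in the gas phase (above the reactant as the data set optimised it on its own) of channel 3 lies 48.5 kcal/mol below that of channel 1. For the gap to the fragmentation, the barrier in electronic energy at B3LYP-D3/TZVP in the gas phase (above the reactant as the data set optimised it on its own) of channel 3 lies 52.4 kcal/mol below that of channel 2.

Next, what the saddle points look like. A definition is needed here: by bond order is meant the Wiberg bond order in the IAO basis, at B3LYP-D3(BJ)/def2-SVP on the data set's geometries. One common feature: the transition state is central in all three channels.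

On the new bond of the ring closure: C9-C7 has made 45% of its change in bond order at the transition state of channel 3.

On the two bonds to the migrating methyl carbon: C2-C9 has made 30% of its change in bond order at the transition state of channel 1, and C2-C6 has made 58% of its change in bond order. Side by side, C2-C6 is further along than C2-C9 at the transition state of channel 1. The calculation also assigns a synchronicity of 0.68 at the transition state of channel 1.

For the fragmentation there are three shares to note: C6-N5 has made 74% of its change in bond order at the transition state of channel 2, C8-C6 has made 60% of its change in bond order, and C9-N5 has made 27% of its change in bond order. Set against the breaking bond to nitrogen, C6-N5 is further along than C9-N5 at the transition state of channel 2, and at the transition state of channel 2, C8-C6 is further along than C9-N5. This saddle point has a synchronicity of 0.75 at the transition state of channel 2.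

The reaction energies come out as follows, in rising order of the reaction energy in electronic energy at B3LYP-D3/TZVP in the gas phase (between the molecules of the two sides, each as the data set optimised it on its own): channel 3, 14.5 kcal/mol; channel 1, 18.3 kcal/mol; channel 2, 38.8 kcal/mol. Does the reaction energy go along with the barrier here?

Among the three channels, the reaction energy rises with the barrier in electronic energy at B3LYP-D3/TZVP in the gas phase.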